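`COC(OC)/[CH:3]=[CH:2]\[CH2:1][O:6][C:7](C(F)(F)F)=[NH:9]`

Look at two bonds, N9-C3, which has to be made, and O6-C1, which has to be broken, in this step: `COC(OC)/[CH:3]=[CH:2]\[CH2:1][O:6][C:7](C(F)(F)F)=[NH:9]>>COC(OC)[C@H:3]([CH:2]=[CH2:1])[NH:9][C:7](C(F)(F)F)=[O:6]`. As drawn, from left to right, this step is a [3,3]-sigmatropic rearrangement of an allylic imidate to an amide (the Overman type).

What do you have on the left? The reactant is an open chain. C1 is a methylene carbon bonded to O6, and O6 is bonded to C7. C7 carries a trifluoromethyl group and is joined by a double bond to N9, which bears one hydrogen. On its other side, C1 is bonded to C2, and C2 is joined by a double bond to C3. Each of these two alkene carbons bears one hydrogen. C3 also carries an acetal carbon with two methoxy groups and one hydrogen. As drawn, the acetal carbon and C1 stand cis across the double bond between C2 and C3.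

And on the right? The product is a trifluoroacetamide, with N9 as its nitrogen. What do you find there that is new? N9-C3 is the new bond, and O6-C1 is lost. C7-O6 rises to a double bond, which makes O6 the carbonyl oxygen of the amide, and N9-C7 drops to a single bond. C1-C2 rises to a double bond and C2-C3 drops to a single bond, which gives a vinyl group with C1 as its methylene end. What sits at C3 now? You count four different partners: N9, C2, the acetal carbon and a hydrogen. The product is drawn with one defined configuration at that stereocentre.

All energies are electronic energies in the gas phase; a reaction energy is the difference between the reactant and the product, each at its lowest located minimum; both levels are run on one set of geometries, from B3LYP-D3(BJ)/def2-SVP. At B3LYP-D3(BJ)/def2-SVP this step's reaction energy is -20.3 kcal/mol; at B3LYP-D3(BJ)/def2-TZVP it is -18.7 kcal/mol: a shift of +1.6 kcal/mol. Over 279 counted steps of this class, shifts run from +0.6 kcal/mol to +2.5 kcal/mol in eight cases of ten, with a median of +1.6 kcal/mol; this step, one of those counted, lies inside that span. For a further step in this class, its reaction energy at B3LYP-D3(BJ)/def2-SVP plus 1.6 kcal/mol stands for the one at B3LYP-D3(BJ)/def2-TZVP; the margin is 1.0 kcal/mol, that span's farthest reach from its median; what the margin covers is the shift's spread among the counted steps, not the error of either level. On this step -20.3 kcal/mol plus 1.6 kcal/mol gives -18.7 kcal/mol, which is the value computed at B3LYP-D3(BJ)/def2-TZVP to the tenth.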